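Let us put on the board what the forecaster could see: the drawn structures, the list of bonds that change, and the question. It saw no number from any calculation. The reactant is `CC[C:4](=O)[C:6](C)(N)[CH3:9]`, and the two products are `C[C:6](N)=[CH2:9]` and `CC[CH:4]=O`. Reading the drawings ourselves: C4 is the carbonyl carbon, bearing an ethyl group. C6 is bonded to C4, and it also carries a methyl group, an amino group and C9. H9 sits on C9 in the reactant and on C4 in the product. Between the two pictures C6-C4 breaks, C9-H9 breaks, C4-H9 forms, and C6-C9 rises to a double bond. The reacting atoms H9, C9, C6 and C4 make a ring of four atoms at the transition state.

Now the reasoning from the structures alone. The forecaster reasoned that a hydrogen handed over inside a ring of four atoms could not lie on a line between the carbon that gives it and the carbon that takes it. It reasoned that orbital overlap would then be poor, so the barrier should be high. The forecaster thought that the amino group on C6 would give its lone pair to a C6 turning positive, and that this should take something off the cost. The forecaster argued that a carbon-carbon sigma bond would be traded for a pi bond, so the reaction should be uphill in electronic energy. From that it expected a late transition state, with the hydrogen sitting closer to C4 than to C9.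

We turn to the calculation, geometry before energy. The saddle point shows lengths of 1.26 Å for C4-H9 and 1.56 Å for C9-H9 and 1.86 Å for C6-C4 at the transition state. On the two bonds to the hydrogen: C4-H9 at the transition state, 1.26 Å, is shorter than C9-H9, 1.56 Å. For the electronic side we need a convention: the charges are IAO charges and the bond orders are of Wiberg's kind, in the IAO basis, at B3LYP-D3(BJ)/def2-SVP on the data set's geometries. On how much each bond has changed: C4-H9 has made 62% of its change in bond order at the transition state, and C9-H9 has made 71% of its change in bond order. For the carbon-carbon bond, C6-C4 has made 42% of its change in bond order. The fourth bond of the ring shows a C6-C9 bond order of 1.18. Over the set, the three forming and breaking bonds have made 58% of their change in bond order on average, and the calculation gives a synchronicity of 0.86 at the transition state.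

Now we can ask how high the saddle point stands. For the energies, the level is B3LYP-D3/TZVP in the gas phase and the energies are given in electronic energy, unless something else is named; a barrier is counted from the reactant as the data set optimised it on its own. The energies are the RGD1 data set's own, at B3LYP-D3/TZVP; the set assigned the saddle point to this reaction with a trained classifier and reports no path followed from it at a DFT level; bond orders and charges are ours, at B3LYP-D3(BJ)/def2-SVP on the data set's geometries. The calculation gives a barrier in electronic energy at B3LYP-D3/TZVP in the gas phase (above the reactant as the data set optimised it on its own) that comes to 81.3 kcal/mol. For the balance of the two sides it gives a 21.3 kcal/mol reaction energy in electronic energy at B3LYP-D3/TZVP in the gas phase (between the molecules of the two sides, each as the data set optimised it on its own). For the way back, enamine and aldehyde recombining, it gives a 60.0 kcal/mol reverse barrier in electronic energy at B3LYP-D3/TZVP in the gas phase (above the separate products, each as the data set optimised it on its own).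

That leaves the verdicts, item by item. On the height: the blind forecast of 68.0 kcal/mol for the barrier in electronic energy at B3LYP-D3/TZVP in the gas phase (above the reactant as the data set optimised it on its own) was 13.3 kcal/mol too low. On the forming bond to hydrogen: the blind forecast of 1.35 Å for C4-H9 at the transition state was 0.09 Å too long, which counts as a hit. On the breaking bond to hydrogen: the forecast of 1.50 Å for C9-H9 was 0.06 Å too short, which counts as a hit. On the look of the saddle point: the blind forecast that the transition state would be late does not hold: this is a central transition state.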